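`COC(=O)CC[CH2:5][c:3]1[n:2][o:8][c:4](=O)[o:9]1`

Which groups sit on the reacting atoms? C3 carries the methylene carbon C5, the end of a chain that leads to a methyl ester group. C3 is also bonded to N2 and O9. C4 is bonded to O8 and O9 and bears a carbonyl oxygen. N2 and O8 are bonded to each other. The reactant holds one five-membered ring. The drawn change is `COC(=O)CC[CH2:5][c:3]1[n:2][o:8][c:4](=O)[o:9]1>>COC(=O)CC[CH2:5][N:2]=[C:3]=[O:9].O=[C:4]=[O:8]`.

As drawn, from left to right, this step is a loss of carbon dioxide from a dioxazolone to an isocyanate (the Lossen type).

What changes between the two sides? C5-N2 forms, while C5-C3, N2-O8 and C4-O9 break. C3-O9 rises to a double bond, and O8-C4 rises to a double bond. The chain ends on nitrogen as an isocyanate, and carbon dioxide leaves, built from C4, O8 and the carbonyl oxygen.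

What might the structures alone suggest? The forecaster reasoned that the primary alkyl carbon C5 lacks the lone pairs or aryl pi system that could support its migration. It concluded that the barrier should sit at the upper end for this ring. The forecaster thought the remote ester group should be a spectator. It reasoned that the weak nitrogen-oxygen bond should keep the step thermally accessible. The forecaster expected a reaction strongly in favour of the products, since two strong cumulated double-bond systems would replace a ring with a weak nitrogen-oxygen bond.

How high is the saddle point? What follows is electronic energy at ωB97M-V/def2-TZVP on geometries from B3LYP-D3(BJ)/def2-SVP in the gas phase wherever nothing else is named, with each barrier counted from the reactant at its lowest located minimum. The calculation finds a 43.8 kcal/mol barrier in electronic energy above the reactant at its lowest located minimum at ωB97M-V/def2-TZVP//B3LYP-D3(BJ)/def2-SVP in the gas phase. The blind forecast of 33.0 kcal/mol for the barrier in electronic energy above the reactant at its lowest located minimum at ωB97M-V/def2-TZVP//B3LYP-D3(BJ)/def2-SVP in the gas phase came out 10.8 kcal/mol too low.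

What does the kind of energy do to that number? Zero-point energy comes first, with a 40.5 kcal/mol barrier in electronic energy with zero-point energy above the reactant at its lowest located minimum at ωB97M-V/def2-TZVP//B3LYP-D3(BJ)/def2-SVP in the gas phase. Enthalpy is next, at a 41.2 kcal/mol barrier in enthalpy above the reactant at its lowest located minimum at ωB97M-V/def2-TZVP//B3LYP-D3(BJ)/def2-SVP in the gas phase. The free energy of activation is the gap in Gibbs free energy between the saddle point and the starting minimum, the quantity that enters the rate of a step at a given temperature. The harmonic treatment gives a 39.5 kcal/mol barrier in free energy (harmonic, 1 atm) above the reactant at its lowest located minimum at ωB97M-V/def2-TZVP//B3LYP-D3(BJ)/def2-SVP in the gas phase. The Grimme treatment of the low modes brings a 39.7 kcal/mol barrier in free energy (low modes after Grimme, 1 atm) above the reactant at its lowest located minimum at ωB97M-V/def2-TZVP//B3LYP-D3(BJ)/def2-SVP in the gas phase. The other standard state has a 39.5 kcal/mol barrier in free energy (harmonic, 1 M) above the reactant at its lowest located minimum at ωB97M-V/def2-TZVP//B3LYP-D3(BJ)/def2-SVP in the gas phase. Its counterpart with the Grimme treatment is a 39.7 kcal/mol barrier in free energy (low modes after Grimme, 1 M) above the reactant at its lowest located minimum at ωB97M-V/def2-TZVP//B3LYP-D3(BJ)/def2-SVP in the gas phase.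

From where is the barrier counted? The reactant is one molecule. The path's own first minimum offers a starting point, with a 43.8 kcal/mol barrier in electronic energy above the minimum at the reactant end of the path at ωB97M-V/def2-TZVP//B3LYP-D3(BJ)/def2-SVP in the gas phase.

Where does the step lead? The path closes with a -38.8 kcal/mol reaction energy in electronic energy between the minima at the two ends of the path at ωB97M-V/def2-TZVP//B3LYP-D3(BJ)/def2-SVP in the gas phase. The path also has a -44.7 kcal/mol reaction energy in electronic energy between the minima at the two ends of the path at B3LYP-D3(BJ)/def2-SVP in the gas phase. The two sides have a -33.6 kcal/mol reaction energy in electronic energy between the separate, relaxed molecules of the two sides at ωB97M-V/def2-TZVP//B3LYP-D3(BJ)/def2-SVP in the gas phase. The blind forecast of -42.0 kcal/mol for the reaction energy in electronic energy between the separate, relaxed molecules of the two sides at ωB97M-V/def2-TZVP//B3LYP-D3(BJ)/def2-SVP in the gas phase came out 8.4 kcal/mol too low.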